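Start with the bonds. In `O=[N+]([O-])/[CH:8]=[CH:7]\[CH2:9][O:6][CH:5]=[CH2:3]` one new bond is needed, C3-C8, which forms between the terminal methylene carbon of the vinyl ether and the carbon that bears the nitro group. One bond, O6-C9, breaks. Follow the chain and you see how these two ends are linked: C3 to C5, C5 to O6, O6 to C9, C9 to C7, C7 to C8. What happens to the bonds in between? C5-O6 rises to a double bond, and you get an aldehyde. C9-C7 rises to a double bond as well, which gives a vinyl group. C3-C5 drops to a single bond, and C7-C8 drops to a single bond. The product is `O=[N+]([O-])[C@H:8]([CH2:3][CH:5]=[O:6])[CH:7]=[CH2:9]`, with the nitro group still on C8, now a carbon with four different neighbours.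

What does the saddle point look like? The reacting atoms form a ring of six atoms there, and the calculation finds it in a boat shape. This structure and the minima on both sides were optimised at B3LYP-D3(BJ)/def2-SVP in the gas phase. The other levels you will meet below are single points on those structures.

Now the questions. How high is the barrier at the level that found the geometries? What do the other two levels give for it? To talk about energies you need a convention, and here it is: what follows is electronic energy at B3LYP-D3(BJ)/def2-SVP in the gas phase wherever nothing else is named, with each barrier counted from the reactant at its lowest located minimum.

Take the geometry's own level to begin with. The climb to the boat saddle point comes out as a 35.0 kcal/mol barrier in electronic energy above the reactant at its lowest located minimum at B3LYP-D3(BJ)/def2-SVP in the gas phase. Keep the small basis set and change the rest, and you get a 42.6 kcal/mol barrier in electronic energy above the reactant at its lowest located minimum at ωB97X-D/def2-SVP//B3LYP-D3(BJ)/def2-SVP in the gas phase. The third level yields a 41.1 kcal/mol barrier in electronic energy above the reactant at its lowest located minimum at ωB97X-D/6-311+G(d,p)//B3LYP-D3(BJ)/def2-SVP in the gas phase.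

And the reaction energies? At the geometry's own level the computed result is a reaction energy in electronic energy between the separate, relaxed molecules of the two sides at B3LYP-D3(BJ)/def2-SVP in the gas phase that comes to -17.0 kcal/mol. Next you find a reaction energy in electronic energy between the separate, relaxed molecules of the two sides at ωB97X-D/def2-SVP//B3LYP-D3(BJ)/def2-SVP in the gas phase that comes to -18.9 kcal/mol. Then comes a reaction energy in electronic energy between the separate, relaxed molecules of the two sides at ωB97X-D/6-311+G(d,p)//B3LYP-D3(BJ)/def2-SVP in the gas phase that comes to -19.3 kcal/mol.

How large are the shifts in the barrier against the geometry's own level? Take them in the same order. In electronic energy in the gas phase, the change from B3LYP-D3(BJ)/def2-SVP to ωB97X-D/def2-SVP//B3LYP-D3(BJ)/def2-SVP raises the barrier, counted from the reactant at its lowest located minimum, by 7.6 kcal/mol. In electronic energy in the gas phase, the change from B3LYP-D3(BJ)/def2-SVP to ωB97X-D/6-311+G(d,p)//B3LYP-D3(BJ)/def2-SVP raises the barrier, counted from the reactant at its lowest located minimum, by 6.1 kcal/mol.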